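The reactant `C[C@@:2]1(c2cccnc2)[CH2:5][C:1](=O)[O:9]1` is a four-membered lactone. Its ring holds C2, C5, C1 and O9 in that sequence. C2 is a quaternary carbon: it carries a methyl group and a pyridine ring, attached at a ring position meta to the nitrogen, and it is bonded to both C5 and O9. C5 is a methylene group standing between C2 and C1. C1 is the carbonyl carbon of the ester group and is bonded to O9 on its other side.

The products as drawn tell which bonds must go. In `[CH2:5]=[C:2](C)c1cccnc1`, C2 and C5 are the two ends of a carbon-carbon double bond, and C2 keeps its methyl group and its pyridine ring. The second product, `O=[C:1]=[O:9]`, is carbon dioxide. Two bonds break, C5-C1 and C2-O9. C5-C2 rises to a double bond, and O9-C1 rises to a double bond. One molecule gives two.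

The saddle point of this step and the minima on both sides were optimised at B3LYP-D3(BJ)/def2-SVP in the gas phase. Three other levels were then applied as single points to those same structures. Two questions are open. How high is the barrier to this ring cleavage at the level of the optimisation, and how far does the number differ at each of the other levels? And what does the energy of the step itself come to at each of them? Barriers are counted from the reactant at its lowest located minimum; unless something else is named they are given in electronic energy, in the gas phase, at B3LYP-D3(BJ)/def2-SVP.

Take the differences ahead of the barriers themselves. For the saddle point of this ring cleavage, set against B3LYP-D3(BJ)/def2-SVP, M06-2X/def2-TZVP//B3LYP-D3(BJ)/def2-SVP raises the barrier, counted from the reactant at its lowest located minimum, by 6.3 kcal/mol, both in electronic energy in the gas phase. Turning to the second single point on the same structures, set against B3LYP-D3(BJ)/def2-SVP, PBE0-D3(BJ)/def2-TZVP//B3LYP-D3(BJ)/def2-SVP raises the barrier, counted from the reactant at its lowest located minimum, by 2.3 kcal/mol, both in electronic energy in the gas phase. With the third, set against B3LYP-D3(BJ)/def2-SVP, ωB97M-V/def2-TZVP//B3LYP-D3(BJ)/def2-SVP raises the barrier, counted from the reactant at its lowest located minimum, by 6.2 kcal/mol, both in electronic energy in the gas phase.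

Each of these differences needs its base. For the barriers themselves, in the same sequence of levels, keeping the structures of the saddle point and of the minima on both sides as B3LYP-D3(BJ)/def2-SVP gave them, the barrier in electronic energy above the reactant at its lowest located minimum in the gas phase is 31.4 kcal/mol at B3LYP-D3(BJ)/def2-SVP, 37.6 kcal/mol at M06-2X/def2-TZVP, 33.6 kcal/mol at PBE0-D3(BJ)/def2-TZVP and 37.6 kcal/mol at ωB97M-V/def2-TZVP.

The last question turns from the saddle point to the two ends of the step, the lactone on one side and the alkene with carbon dioxide on the other. For this cleavage, the calculation finds a reaction energy of -8.8 kcal/mol in electronic energy between the separate, relaxed molecules of the two sides at B3LYP-D3(BJ)/def2-SVP in the gas phase. The first single point gives a reaction energy of -9.5 kcal/mol in electronic energy between the separate, relaxed molecules of the two sides at M06-2X/def2-TZVP//B3LYP-D3(BJ)/def2-SVP in the gas phase. The second gives a reaction energy of -6.1 kcal/mol in electronic energy between the separate, relaxed molecules of the two sides at PBE0-D3(BJ)/def2-TZVP//B3LYP-D3(BJ)/def2-SVP in the gas phase. The third gives a reaction energy of -7.3 kcal/mol in electronic energy between the separate, relaxed molecules of the two sides at ωB97M-V/def2-TZVP//B3LYP-D3(BJ)/def2-SVP in the gas phase.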